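`CC[N+:6](=[CH2:5])[C-:2](C)[CH:3]=[C:4](C)[CH3:1]`

Start with the two bonds at stake, H1-C5 and H1-C1, and read them off this step: `CC[N+:6](=[CH2:5])[C-:2](C)[CH:3]=[C:4](C)[CH3:1]>>CC[N:6]([CH3:5])/[C:2](C)=[CH:3]\[C:4](C)=[CH2:1]`. The step drawn here, read from left to right, is a [1,6] shift of hydrogen from a methyl group, cis to the dipole on the far carbon of the vinyl group, to the methylene end of a vinyl azomethine ylide, giving an N-methyl-1-aminodiene.

Which of the two is new on the product side? H1-C5 forms and H1-C1 is lost: H1 passes from C1 to C5. What are you looking at on the left? An open-chain ylide. N6 carries the formal positive charge, an ethyl group and a double bond to the methylene carbon C5. It is also bonded to C2, which carries the formal negative charge and a methyl group. C2 is bonded to C3, a carbon with one hydrogen, and C3 is double-bonded to C4. C4 bears two methyl groups, and one of them is C1.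

And on the right? A neutral aminodiene with no formal charges. N6 now holds three single bonds, to the ethyl group, to C5 and to C2, and C5 has become a methyl group. The diene runs C1, C4, C3, C2, with C1 as its methylene end and a methyl group on each of C4 and C2. What happens to the other bonds as drawn? C1-C4 rises to a double bond, and so does C3-C2. C4-C3 drops to a single bond, and so does N6-C5.

By reaction energy is meant the difference between the reactant and the product, each at its lowest located minimum; the geometries come from B3LYP-D3(BJ)/def2-SVP and stay the same at both levels; electronic energies in the gas phase are used throughout. At B3LYP-D3(BJ)/def2-SVP this step's reaction energy is -19.3 kcal/mol; at ωB97M-V/def2-TZVP it is -23.7 kcal/mol: the reaction energy shifts by -4.4 kcal/mol. Within the class, over 127 counted steps, shifts run from -5.7 kcal/mol to -3.3 kcal/mol in eight cases of ten, with a median of -4.5 kcal/mol; this step, one of those counted, lies inside that span. For a further step of this class, its reaction energy at B3LYP-D3(BJ)/def2-SVP less 4.5 kcal/mol stands for the one at ωB97M-V/def2-TZVP, allowing 1.2 kcal/mol, that span's farthest reach from its median; that margin is on the change of level alone. Applied to this step, the rule turns -19.3 kcal/mol into -23.8 kcal/mol (less 4.5 kcal/mol); the calculation at ωB97M-V/def2-TZVP has -23.7 kcal/mol, a gap of 0.1 kcal/mol, inside the margin; without the median shift the two values lie 4.4 kcal/mol apart.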